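The reaction drawn as `FC(F)(F)[C:6]([CH:3]=[CH2:4])=[CH2:8].C/[N:5]=[CH:1]/C1CC1>>C[N:5]1[CH2:4][CH:3]=[C:6](C(F)(F)F)[CH2:8][C@@H:1]1C1CC1` has two bonds to make, C8-C1 and C4-N5, and none to break outright. C1-N5 drops to a single bond, C8-C6 and C3-C4 each drop to a single bond, and C6-C3 rises to a double bond. That is the cyclopropyl member: the partner `C/[N:5]=[CH:1]/C1CC1` meets the diene `[CH2:4]=[CH:3][C:6](=[CH2:8])C(F)(F)F`. The 1,3-dioxolan-2-yl member keeps that diene and takes `C/[N:5]=[CH:1]/C1OCCO1` as its partner. The one change is the group on C1, and C1 is itself a reacting atom, the one that receives the new bond from C8.

What has to be known? Does the swap touch the barrier at all, and in which direction? Does it touch C8-C1 alone, or C4-N5 as well? An energy needs its convention stated: here the level is ωB97M-V/def2-TZVP//B3LYP-D3(BJ)/def2-SVP in the gas phase, energies are told in electronic energy and a barrier is measured from the separated molecules, save where something else is named. Between the two members, going from the 1,3-dioxolan-2-yl member to the cyclopropyl member raises the barrier in electronic energy above the separated molecules at ωB97M-V/def2-TZVP//B3LYP-D3(BJ)/def2-SVP in the gas phase by 2.3 kcal/mol, from 19.0 kcal/mol to 21.3 kcal/mol.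

A barrier by itself leaves the bonds unseen, and a measure has to be fixed for them: by bond order is meant the Wiberg bond order in the IAO basis, by charge the IAO charge, at B3LYP-D3(BJ)/def2-SVP. The group stands on C1. The bond to ask about next is C8-C1. How far has it come in each transition state? In the calculation, the share of its change in bond order that C8-C1 has made at the transition state of the 1,3-dioxolan-2-yl member, 32%, is larger than that at the transition state of the cyclopropyl member, 18%. N5 is bonded to C1, and N5 is where the other new bond closes. What has C4-N5 done by then? The share of its change in bond order that C4-N5 has made at the transition state of the 1,3-dioxolan-2-yl member, 43%, is smaller than that at the transition state of the cyclopropyl member, 56%. Within the cyclopropyl member, which of its two new bonds has come further? At the transition state of the cyclopropyl member, C4-N5 is further along than C8-C1. And where do these saddle points stand on the path, near its start or near its end? The transition state is early in both members.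

Bond orders leave open where the charge sits. What does the atom bearing the group carry? For C1, the charge on C1 at the transition state of the cyclopropyl member, 0.01 e, is more positive than that at the transition state of the 1,3-dioxolan-2-yl member, -0.03 e. And the two atoms bonded to it in the new ring? At N5, the charge on N5 at the transition state of the cyclopropyl member, -0.16 e, is more positive than that at the transition state of the 1,3-dioxolan-2-yl member, -0.24 e, and at C8, the charge on C8 at the transition state of the 1,3-dioxolan-2-yl member, -0.31 e, is more positive than that at the transition state of the cyclopropyl member, -0.36 e.

Where does each path end? Both products hold a six-membered ring, with C6-C3 as its double bond. Computed for the two sides, the reaction energy in electronic energy between the separate, relaxed molecules of the two sides at ωB97M-V/def2-TZVP//B3LYP-D3(BJ)/def2-SVP in the gas phase for the cyclopropyl member, -36.2 kcal/mol, is higher than that for the 1,3-dioxolan-2-yl member, -39.4 kcal/mol.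

One check remains on the barriers themselves: the barrier in electronic energy above the separated molecules at B3LYP-D3(BJ)/def2-SVP in the gas phase for the 1,3-dioxolan-2-yl member, 10.1 kcal/mol, is lower than that for the cyclopropyl member, 14.7 kcal/mol.

Does the barrier go along with the share of change at C4-N5 in this pair?

In this pair the lower barrier in electronic energy above the separated molecules at ωB97M-V/def2-TZVP//B3LYP-D3(BJ)/def2-SVP in the gas phase goes with the smaller share of its change in bond order that C4-N5 has made at the transition state.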